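`CO/[C:5]([CH3:6])=[CH:3]/[C:7](C)=[O:1]>>CO[C:5](=[CH2:6])/[CH:3]=[C:7](/C)[OH:1]`

`COc1ccc(/[C:5]([CH3:6])=[CH:3]/[C:7](C)=[O:1])cc1>>COc1ccc([C:5](=[CH2:6])/[CH:3]=[C:7](/C)[OH:1])cc1`

Read from left to right, both reactions drawn here are of one class: each is a [1,5] sigmatropic shift of hydrogen from a methyl group, cis to the carbonyl group, to the oxygen of an enone or enal, giving a dienol.

The single change between the two structures is the group on C5: the methoxy member has a methoxy group there, joined through its oxygen, and the 4-methoxyphenyl member has a 4-methoxyphenyl group, joined through a ring carbon. The rest of the drawn frame is common to the two. Each reactant is an enone in which C7 carries a methyl group and the carbonyl oxygen O1, C7 is bonded to C3, C3 is double-bonded to C5, and C5 also carries the methyl carbon C6. In both reactions H6 passes from C6 to O1: H6-C6 breaks and H6-O1 forms. In the same step C6-C5 rises to a double bond, C5-C3 drops to a single bond, C3-C7 rises to a double bond and C7-O1 drops to a single bond. That places the changed group on an atom whose own bonds change, directly next to C6, the carbon that gives up H6. Each product is a dienol: C6 is a methylene end on C5, C3 is double-bonded to C7, and O1 bears the former H6 as a hydroxyl group.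

A gap is called only where it is larger than 1.0 kcal/mol; the two barriers have the same kind of zero: the reactant at its lowest located minimum; the geometries come from the gas phase for both media; the barriers are given in electronic energy, all of them at B3LYP-D3(BJ)/def2-SVP.

In the gas phase the barrier is 27.3 kcal/mol for the methoxy member and 26.0 kcal/mol for the 4-methoxyphenyl member; the gap is 1.3 kcal/mol, and the lower barrier is the 4-methoxyphenyl member's.

In a conductor-like polarizable continuum model of toluene the calculation gives 27.9 kcal/mol for the methoxy member and 26.7 kcal/mol for the 4-methoxyphenyl member; the 4-methoxyphenyl member's is the lower by 1.2 kcal/mol.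

From the gas phase to the conductor-like model of toluene the methoxy member's barrier moves by +0.6 kcal/mol and the 4-methoxyphenyl member's by +0.7 kcal/mol: the gap (the 4-methoxyphenyl member's barrier less the methoxy member's) goes from -1.3 kcal/mol to -1.2 kcal/mol and so moves by 0.1 kcal/mol.

With 93 pairs of 86 reactions of this class counted, 0.6 kcal/mol is the median size of a barrier's move and 0.1 kcal/mol that of a gap's; eight of ten gaps move by 0.2 kcal/mol or less; of the 36 pairs whose gap is called in the gas phase, the order in the conductor-like model of toluene is the same in 32, the reverse in none and too close to call in 4; this pair is among those counted.

Turning to a further pair of the class, what the gap is in the gas phase serves as the estimate in the conductor-like model of toluene, and eight of ten stay within 0.2 kcal/mol of that; the barriers themselves move at least twice as far: 0.6 kcal/mol in the median against 0.1 kcal/mol; what is counted is what the change of medium does to a pair's gap, not the error of the continuum model.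

This pair's gap moves by 0.1 kcal/mol, within the allowance of 0.2 kcal/mol; the pair's order holds: the 4-methoxyphenyl member has the lower barrier in the gas phase and in the conductor-like model of toluene.

How often such an estimate holds was counted on some computed cases of the class; for further cases it may hold less often.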